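`CCOC(=O)CC[C@H:8]([CH3:2])[O:1][C:4](SC)=[S:7]`

C8 carries the methyl carbon C2 and the oxygen O1, and two methylene carbons separate C8 from the ester group. O1 leads on to C4, which bears the thiocarbonyl sulfur S7 and a second sulfur with a methyl group. H2 sits on C2.

What does the step do with these groups? It is drawn as `CCOC(=O)CC[C@H:8]([CH3:2])[O:1][C:4](SC)=[S:7]>>CCOC(=O)CC[CH:8]=[CH2:2].CS[C:4](=[O:1])[SH:7]`. The step drawn here, read from left to right, is a Chugaev elimination.

Which bonds change? H2-S7 forms, while H2-C2 and C8-O1 break. C2-C8 rises to a double bond, O1-C4 rises to a double bond, and C4-S7 drops to a single bond. At the transition state the reacting atoms form a ring of six atoms.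

Which way should the energy go? The forecaster reasoned that the new pi bond and the new sulfur-hydrogen bond would repay the broken carbon-oxygen and carbon-hydrogen bonds. It thought that the change from a weak carbon-sulfur double bond to a strong carbon-oxygen double bond would repay the most. The terminal alkene should gain little from substitution. The forecaster concluded that the step would be mildly uphill in electronic energy.

What about the climb? The forecaster pictured a relaxed ring and expected sulfur to accept the hydrogen readily. It argued that an unactivated methyl group would push the barrier up. It reasoned that the secondary carbon C8 would help loosen the carbon-oxygen bond. The forecaster concluded that the barrier would reflect this balance.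

How high is the saddle point? Here the level is ωB97M-V/def2-TZVP//B3LYP-D3(BJ)/def2-SVP in the gas phase, energies are told in electronic energy and a barrier is measured from the reactant at its lowest located minimum, save where something else is named. The calculation finds a barrier that comes to 41.6 kcal/mol above the reactant at its lowest located minimum, in electronic energy at ωB97M-V/def2-TZVP//B3LYP-D3(BJ)/def2-SVP in the gas phase. The blind forecast of 35.0 kcal/mol for the barrier in electronic energy above the reactant at its lowest located minimum at ωB97M-V/def2-TZVP//B3LYP-D3(BJ)/def2-SVP in the gas phase turned out 6.6 kcal/mol too low.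

What happens to that figure under another kind of energy? Zero-point energy is the vibrational energy that a molecule keeps even at absolute zero. With this term included, the saddle point comes to a barrier that comes to 37.0 kcal/mol above the reactant at its lowest located minimum, in electronic energy with zero-point energy at ωB97M-V/def2-TZVP//B3LYP-D3(BJ)/def2-SVP in the gas phase. Next comes a barrier that comes to 37.0 kcal/mol above the reactant at its lowest located minimum, in enthalpy at ωB97M-V/def2-TZVP//B3LYP-D3(BJ)/def2-SVP in the gas phase. After that stands a barrier that comes to 36.8 kcal/mol above the reactant at its lowest located minimum, in free energy (harmonic, 1 atm) at ωB97M-V/def2-TZVP//B3LYP-D3(BJ)/def2-SVP in the gas phase. A different treatment of the vibrations gives a barrier that comes to 36.9 kcal/mol above the reactant at its lowest located minimum, in free energy (low modes after Grimme, 1 atm) at ωB97M-V/def2-TZVP//B3LYP-D3(BJ)/def2-SVP in the gas phase. A change of standard state gives a barrier that comes to 36.8 kcal/mol above the reactant at its lowest located minimum, in free energy (harmonic, 1 M) at ωB97M-V/def2-TZVP//B3LYP-D3(BJ)/def2-SVP in the gas phase, and alongside it a barrier that comes to 36.9 kcal/mol above the reactant at its lowest located minimum, in free energy (low modes after Grimme, 1 M) at ωB97M-V/def2-TZVP//B3LYP-D3(BJ)/def2-SVP in the gas phase.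

What do other levels make of the same geometries? One set of structures, the saddle point and the minima on both sides as optimised at B3LYP-D3(BJ)/def2-SVP, gives a barrier in electronic energy above the reactant at its lowest located minimum in the gas phase of 34.4 kcal/mol at B3LYP-D3(BJ)/def2-SVP, 41.8 kcal/mol at M06-2X/6-311+G(d,p), 37.2 kcal/mol at PBE0-D3(BJ)/def2-SVP, 38.9 kcal/mol at ωB97X-D/6-311+G(d,p) and 41.6 kcal/mol at ωB97M-V/def2-TZVP. Taken one at a time, going from B3LYP-D3(BJ)/def2-SVP to PBE0-D3(BJ)/def2-SVP//B3LYP-D3(BJ)/def2-SVP, in electronic energy in the gas phase, raises the barrier, counted from the reactant at its lowest located minimum, by 2.8 kcal/mol. Next, going from B3LYP-D3(BJ)/def2-SVP to ωB97X-D/6-311+G(d,p)//B3LYP-D3(BJ)/def2-SVP, in electronic energy in the gas phase, raises the barrier, counted from the reactant at its lowest located minimum, by 4.5 kcal/mol. Then, going from B3LYP-D3(BJ)/def2-SVP to M06-2X/6-311+G(d,p)//B3LYP-D3(BJ)/def2-SVP, in electronic energy in the gas phase, raises the barrier, counted from the reactant at its lowest located minimum, by 7.4 kcal/mol.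

What does a surrounding continuum do? The barrier, counted from the reactant at its lowest located minimum, falls by 1.2 kcal/mol on the way from the gas phase into a conductor-like polarizable continuum model of toluene, at B3LYP-D3(BJ)/def2-SVP, in electronic energy. In the second solvent, the barrier, counted from the reactant at its lowest located minimum, falls by 2.4 kcal/mol on the way from the gas phase into a conductor-like polarizable continuum model of acetonitrile, at B3LYP-D3(BJ)/def2-SVP, in electronic energy. With the other model, the barrier, counted from the reactant at its lowest located minimum, falls by 2.3 kcal/mol on the way from the gas phase into the SMD (solvation model based on density) continuum model of acetonitrile, at B3LYP-D3(BJ)/def2-SVP, in electronic energy.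

Where does the step lead? The path ends with a 7.7 kcal/mol reaction energy between the minima at the two ends of the path, in electronic energy at ωB97M-V/def2-TZVP//B3LYP-D3(BJ)/def2-SVP in the gas phase. There is also an 8.6 kcal/mol reaction energy between the minima at the two ends of the path, in electronic energy at B3LYP-D3(BJ)/def2-SVP in the gas phase. The calculation holds a 17.7 kcal/mol reaction energy between the separate, relaxed molecules of the two sides, in electronic energy at ωB97M-V/def2-TZVP//B3LYP-D3(BJ)/def2-SVP in the gas phase. The blind forecast of 7.0 kcal/mol for the reaction energy in electronic energy between the separate, relaxed molecules of the two sides at ωB97M-V/def2-TZVP//B3LYP-D3(BJ)/def2-SVP in the gas phase turned out 10.7 kcal/mol too low.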